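`O=[C:9](O)[N:5]1C[C:3](=[N:2]O)C1`

The bonds that change here lie in a ring of four atoms at the saddle point: N5, C3, N2 and C9. The starting material is `O=[C:9](O)[N:5]1C[C:3](=[N:2]O)C1`. It has an azetidine ring whose nitrogen, N5, carries a carboxylic acid group through C9. Across the ring from N5 sits C3, which is doubly bonded to the oxime nitrogen N2, and N2 bears a hydroxyl group. The product is `O=[C:9](O)[N:2](O)[C:3]12C[N:5]1C2`. Reading one drawing against the other, the carboxyl carbon leaves the ring nitrogen and ends up on the oxime nitrogen: N5-C9 breaks and C9-N2 forms. The ring nitrogen, now free of its carboxyl group, reaches across to the carbon opposite, and N5-C3 forms. C3-N2 drops to a single bond. The azetidine has become a bicyclic cage in which N5 and C3 are joined directly as well as through the two methylene groups, and N2 now holds the hydroxyl group, the carboxyl group and C3.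

All of this is drawn as one step through one saddle point. The saddle point and the minima on either side of it were optimised at B3LYP-D3(BJ)/def2-SVP in the gas phase, and the other levels were then applied as single points to those structures. How high is the barrier for swapping the carboxyl group across while the cage closes? What does the product cost against the starting material? And how do those values differ when the energy is taken at another level?

A word on conventions comes before any value: unless something else is named, an energy here is an electronic energy at B3LYP-D3(BJ)/def2-SVP in the gas phase, and a barrier is counted from the minimum at the reactant end of the path. For the climb, the barrier in electronic energy above the minimum at the reactant end of the path in the gas phase, always with the saddle point and the minima on both sides as optimised at B3LYP-D3(BJ)/def2-SVP, comes to 87.0 kcal/mol at B3LYP-D3(BJ)/def2-SVP, 88.7 kcal/mol at B3LYP/def2-SVP, 79.0 kcal/mol at M06-2X/def2-TZVP and 81.3 kcal/mol at ωB97M-V/def2-TZVP.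

Now the energy of the cage product against the starting oxime. At the geometry's own level the step has a 40.0 kcal/mol reaction energy in electronic energy between the minima at the two ends of the path at B3LYP-D3(BJ)/def2-SVP in the gas phase. The same method taken in its plain form gives a 39.9 kcal/mol reaction energy in electronic energy between the minima at the two ends of the path at B3LYP/def2-SVP//B3LYP-D3(BJ)/def2-SVP in the gas phase. Next comes a 32.4 kcal/mol reaction energy in electronic energy between the minima at the two ends of the path at M06-2X/def2-TZVP//B3LYP-D3(BJ)/def2-SVP in the gas phase. The remaining level gives a 37.5 kcal/mol reaction energy in electronic energy between the minima at the two ends of the path at ωB97M-V/def2-TZVP//B3LYP-D3(BJ)/def2-SVP in the gas phase.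

What is left is the difference each level makes to the barrier, in the same order. Set against B3LYP-D3(BJ)/def2-SVP, B3LYP/def2-SVP//B3LYP-D3(BJ)/def2-SVP raises the barrier, counted from the minimum at the reactant end of the path, by 1.7 kcal/mol, both in electronic energy in the gas phase. Set against B3LYP-D3(BJ)/def2-SVP, M06-2X/def2-TZVP//B3LYP-D3(BJ)/def2-SVP lowers the barrier, counted from the minimum at the reactant end of the path, by 8.0 kcal/mol, both in electronic energy in the gas phase. Set against B3LYP-D3(BJ)/def2-SVP, ωB97M-V/def2-TZVP//B3LYP-D3(BJ)/def2-SVP lowers the barrier, counted from the minimum at the reactant end of the path, by 5.7 kcal/mol, both in electronic energy in the gas phase.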